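`C=CC[N+:3](=[CH2:1])[O-:4].CCOC(=O)[C:2]#[CH:7]`

Two bonds have to be made: C1-C2 forms and O4-C7 forms. Nothing is broken outright. Before trusting any story about this reaction, it is worth checking what the drawings alone commit us to.

The one reactant is `C=CC[N+:3](=[CH2:1])[O-:4]`. In it C1 is a methylene carbon with a double bond to N3, N3 carries a formal positive charge and an allyl group, and O4 carries a formal negative charge. The other reactant is `CCOC(=O)[C:2]#[CH:7]`. Its triple bond joins C2, which bears the ethyl ester group, to C7, which bears a hydrogen. The product is `C=CC[N:3]1[CH2:1][C:2](C(=O)OCC)=[CH:7][O:4]1`, a ring of five atoms in which the formal charges are gone. Reading the drawings side by side, C1-N3 drops to a single bond, and C2-C7 drops to a double bond. The methylene carbon ends up on the carbon with the ester, and the oxygen on the carbon with the hydrogen.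

That much is bookkeeping. What has to be known beyond it? How high is the climb? Where on the path does the top lie? Do the bond changes come in one stage or in several? And how far apart do the atoms of the two new bonds stand at chosen places along the way?

None of these questions can be put to numbers until the terms are fixed. On the energies: barriers are counted from the complex of the two partners; unless something else is named they are given in electronic energy, in the gas phase, at B3LYP-D3(BJ)/def2-SVP. On the bonds: by bond order is meant the Wiberg bond order in the IAO basis, by charge the IAO charge.

Start on the reactant side of the top, and look at the two gaps that must close, methylene carbon to ester-bearing carbon and oxygen to the terminal carbon of the alkyne. In the calculation, 25% into the stretch of the path in which the bonds change, the electronic energy at B3LYP-D3(BJ)/def2-SVP in the gas phase stands at 9.8 kcal/mol above the complex of the two partners; C1-C2 is 2.40 Å long (bond order 0.18), O4-C7 is 2.06 Å long (0.29).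

Is this place close to the summit? The located saddle point settles where the summit is: the transition state comes at 32% of the stretch of the path in which the bonds change. A sceptic asks next how that position counts against the bond changes themselves, and here judged by how far the bond changes have come, the transition state is early.

The next thing to inspect is the same pair of contacts on the product side of the top, together with the energy there. The computed path shows that 49% into the stretch of the path in which the bonds change, the electronic energy at B3LYP-D3(BJ)/def2-SVP in the gas phase stands at 4.1 kcal/mol above the complex of the two partners; C1-C2 is 2.03 Å long (bond order 0.55), O4-C7 is 1.75 Å long (0.67).

Does anything interrupt the passage, a pause with one bond made and the other still open? On this the result is plain: along the path the bonds change in one stage.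

The height remains. At the level of the geometry the calculation gives a barrier in electronic energy above the complex of the two partners at B3LYP-D3(BJ)/def2-SVP in the gas phase that comes to 10.6 kcal/mol. How much does that figure depend on the method? A second energy evaluation on the same geometries yields a barrier in electronic energy above the complex of the two partners at ωB97M-V/def2-TZVP//B3LYP-D3(BJ)/def2-SVP in the gas phase that comes to 12.5 kcal/mol.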